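`C[CH:6]([NH:7][NH:1]N)[CH3:8]`

You need three bonds to follow this case: C8-H1 forms, C6-C8 breaks and N1-H1 breaks. Now look at where those atoms sit in the starting structure, `C[CH:6]([NH:7][NH:1]N)[CH3:8]`. C6 carries two methyl groups, one of them labelled C8, and it is joined to N7. N7 is joined to N1, and N1 carries H1 and a terminal amino group. So the chain runs C8, C6, N7, N1, with H1 hanging from its far end.

What has to move? H1 starts on N1 and has to end up on C8, at the opposite end of that chain, and C8 has to come away from C6. What comes off is methane, `C`. Notice what stays in place: the other methyl group on C6 and the amino group on N1 appear in the remaining fragment. That fragment is drawn with a double bond between N7 and N1, a negative charge on C6 and a positive charge on N7.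

Where, then, is the fork? Both paths make and break the same bonds, C8-H1, C6-C8 and N1-H1. They part at the drawn double bond. Path 1 ends in `C[CH-:6]/[NH+:7]=[N:1]/N` and path 2 ends in `C[CH-:6]/[NH+:7]=[N:1]\N`. In the product of path 1, C6 and the terminal nitrogen are drawn on opposite sides of the double bond; in the product of path 2, they are drawn on the same side.

That leaves you with three questions. How far has each changing bond come at each transition state? How high is each barrier above the starting structure? And does the difference between the two drawn products show up in the energy at the end of each path?

To say how far a bond has come, you need a yardstick: by bond order is meant the Wiberg bond order in the IAO basis, at B3LYP-D3(BJ)/def2-SVP. Take path 1. Which of the two breaking bonds has come further at its saddle point? In the calculation, C6-C8 is further along than N1-H1 at the transition state of path 1. And how do the two bonds to the travelling hydrogen stand? N1-H1 and C8-H1 are about equally far along at the transition state of path 1.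

Now turn to path 2. Here the reacting atoms form a ring of five atoms at the transition state: C6, N7, N1, H1 and C8. Put the question about the two breaking bonds once more, and you find that at the transition state of path 2, C6-C8 is further along than N1-H1. Set the two saddle points side by side, and the two paths are about the same in the C8-H1 distance, the C6-C8 distance, the N1-H1 distance, the share of its change in bond order that C8-H1 has made, the share of its change in bond order that C6-C8 has made and the share of its change in bond order that N1-H1 has made, all at the transition state. Where on its path does each one stand? The transition state is central in both paths.

On to the heights, and for these you need the convention: what follows is electronic energy at ωB97M-V/def2-TZVP on geometries from B3LYP-D3(BJ)/def2-SVP in the gas phase wherever nothing else is named, with each barrier counted from the minimum at the reactant end of the path. Both paths start from `CC(C)NNN`, and from there the barrier in electronic energy above the minimum at the reactant end of the path at ωB97M-V/def2-TZVP//B3LYP-D3(BJ)/def2-SVP in the gas phase on path 1, 76.0 kcal/mol, and that on path 2, 76.2 kcal/mol, are about the same. How wide is the gap? The barrier in electronic energy above the minimum at the reactant end of the path at ωB97M-V/def2-TZVP//B3LYP-D3(BJ)/def2-SVP in the gas phase of path 2 and that of path 1 lie 0.2 kcal/mol apart, which counts as about the same. Which path, then, has the edge? Path 1 and path 2 lie too close to name a winner.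

What about the far end of each path? Each one delivers methane and its own fragment, and the two fragments differ in the arrangement at the double bond. In the calculation, the reaction energy in electronic energy between the minima at the two ends of the path at ωB97M-V/def2-TZVP//B3LYP-D3(BJ)/def2-SVP in the gas phase on path 2, 28.6 kcal/mol, is lower than that on path 1, 34.2 kcal/mol.

Finally, what do the barriers look like at the level that supplied the geometries? Path 1 has a 68.4 kcal/mol barrier in electronic energy above the minimum at the reactant end of the path at B3LYP-D3(BJ)/def2-SVP in the gas phase on path 1. Path 2 has a 69.8 kcal/mol barrier in electronic energy above the minimum at the reactant end of the path at B3LYP-D3(BJ)/def2-SVP in the gas phase on path 2.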